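`[CH:2]#[N+:8][S-:5].[CH:9]#[CH:4]>>[cH:2]1[n:8][s:5][cH:4][cH:9]1`

`c1ccc([C:2]#[N+:8][S-:5])cc1.[CH:9]#[CH:4]>>c1ccc(-[c:2]2[n:8][s:5][cH:4][cH:9]2)cc1`

Taken from left to right as drawn, the one reaction is a 1,3-dipolar cycloaddition of a nitrile sulfide to an alkyne and so is the other.

Both reactions share the alkyne on the left-hand side, with its carbons C9 and C4, and both share the three-atom chain of the nitrile sulfide, C2, N8 and S5, with a positive formal charge on N8 and a negative formal charge on S5. On the right-hand side of each reaction stands one molecule, a five-membered ring that runs C2, N8, S5, C4, C9 and back to C2, and it carries neither formal charge. Two new bonds join the partners: C2-C9 forms between the carbon end of the nitrile sulfide and one alkyne carbon, and S5-C4 forms between the sulfur end and the other alkyne carbon. C2-N8 and C9-C4, drawn as triple bonds on the left-hand side, stand as bonds of the ring on the right-hand side, and no bond between labelled atoms breaks. The one group that is changed sits on C2, an atom whose bonds change: the hydrogen member has a hydrogen atom there on each side, and the phenyl member has a phenyl ring there on each side, attached through one of its ring carbons.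

Two reaction energies within 1.0 kcal/mol of each other are too close to call; otherwise the more negative one is named as the lower; either member's reaction energy is a difference between the separate, relaxed molecules of the two sides: right-hand side less left-hand side; the four numbers rest on the structures optimised at B3LYP-D3(BJ)/def2-SVP; the reaction energies compared are electronic ones, for the gas phase.

At M06-2X/def2-TZVP, -86.7 kcal/mol is computed as the reaction energy of the hydrogen member, -82.1 kcal/mol as that of the phenyl member: a difference of 4.6 kcal/mol, and the hydrogen member lies lower.

At ωB97M-V/def2-TZVP the reaction energy of the hydrogen member is -91.6 kcal/mol and that of the phenyl member -88.1 kcal/mol; the difference comes to 3.5 kcal/mol, and the lower value belongs to the hydrogen member.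

The difference, the phenyl member's reaction energy less the hydrogen member's, is what a formal exchange would cost or give: the phenyl member's reaction forwards together with the hydrogen member's backwards.

Between M06-2X/def2-TZVP and ωB97M-V/def2-TZVP the shifts in reaction energy are -4.9 kcal/mol for the hydrogen member, -6.0 kcal/mol for the phenyl member; the difference reads +4.6 kcal/mol at M06-2X/def2-TZVP and +3.5 kcal/mol at ωB97M-V/def2-TZVP and so changes by 1.1 kcal/mol.

Within the class (363 counted pairs from 281 reactions), a reaction energy shifts by 7.0 kcal/mol in the median, a difference by 0.2 kcal/mol (sizes only); eight in ten differences change by 0.6 kcal/mol at most; for the 195 pairs that can be ranked at M06-2X/def2-TZVP, the ranking at ωB97M-V/def2-TZVP is the same in 185, reversed in none and too close to call in 10; that count includes this pair.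

For a pair of the class that was not counted, no correction is applied: the difference at M06-2X/def2-TZVP is taken over at ωB97M-V/def2-TZVP, and eight times out of ten that misses by 0.6 kcal/mol or less; of the 195 ranked pairs the ranking survives in 185; single reaction energies are shifted at least twice as much, 7.0 kcal/mol against 0.2 kcal/mol in the median; the 0.6 kcal/mol reflects how the differences scatter, not how accurate either level is.

For this pair the rule is off by 1.1 kcal/mol, a miss outside the 0.6 kcal/mol that covers eight pairs in ten; and the hydrogen member keeps the lower reaction energy from M06-2X/def2-TZVP to ωB97M-V/def2-TZVP.

How often such an estimate holds was counted on some computed cases of the class; for further cases it may hold less often.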